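Two bonds have to break in this step, and no new link between separate atoms is drawn: `C[C:8]1=[CH:2][CH:1]=[C:6](c2cccnc2)[CH2:10][S:9](=O)(=O)[CH2:4]1>>C[C:8](/[CH:2]=[CH:1]\[C:6](c1cccnc1)=[CH2:10])=[CH2:4].O=[S:9]=O`. The two that break are C10-S9 and C4-S9, the links that hold S9 in the ring. The ring as drawn has seven atoms: S9, C4, C8, C2, C1, C6 and C10. S9 carries two oxygens, C8 carries the methyl group and C6 carries the pyridine ring. The carbons left behind have to rearrange their double bonds. C10-C6 rises to a double bond, C1-C2 rises to a double bond and C8-C4 rises to a double bond, while C6-C1 drops to a single bond and C2-C8 drops to a single bond. S9 leaves with its two oxygens. The step drawn here, read from left to right, is a cheletropic loss of sulfur dioxide from a 2,7-dihydrothiepine 1,1-dioxide to a hexa-1,3,5-triene whose middle double bond is cis along the chain.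

As someone who makes molecules, I want to know what it costs to reach the saddle point of this step. How high is that barrier, and how far does the figure depend on the level used? What separates the ring from the two products?

The saddle point and the minima on both sides were optimised at B3LYP-D3(BJ)/def2-SVP, in gas phase, and every other level is a single point on those geometries. Barriers are counted from the reactant at its lowest located minimum; unless something else is named they are given in electronic energy, in the gas phase, at B3LYP-D3(BJ)/def2-SVP. For the structures as optimised, the calculation finds a barrier of 22.7 kcal/mol in electronic energy above the reactant at its lowest located minimum at B3LYP-D3(BJ)/def2-SVP in the gas phase. The next two levels share one functional and differ in basis set. One of them gives a barrier of 30.7 kcal/mol in electronic energy above the reactant at its lowest located minimum at PBE0-D3(BJ)/def2-SVP//B3LYP-D3(BJ)/def2-SVP in the gas phase. Its partner comes to a barrier of 35.0 kcal/mol in electronic energy above the reactant at its lowest located minimum at PBE0-D3(BJ)/def2-TZVP//B3LYP-D3(BJ)/def2-SVP in the gas phase. Two further levels come next, with names from one family. The calculation places the barrier of the first in the phrase a barrier of 32.7 kcal/mol in electronic energy above the reactant at its lowest located minimum at ωB97X-D/def2-SVP//B3LYP-D3(BJ)/def2-SVP in the gas phase. Its relative yields a barrier of 38.5 kcal/mol in electronic energy above the reactant at its lowest located minimum at ωB97M-V/def2-TZVP//B3LYP-D3(BJ)/def2-SVP in the gas phase. The remaining level stands on its own, with a barrier of 32.3 kcal/mol in electronic energy above the reactant at its lowest located minimum at M06-2X/6-311+G(d,p)//B3LYP-D3(BJ)/def2-SVP in the gas phase.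

Now the other end of the path, the ring against the triene and sulfur dioxide, taken in the same order. The account opens with a reaction energy of 22.8 kcal/mol in electronic energy between the separate, relaxed molecules of the two sides at B3LYP-D3(BJ)/def2-SVP in the gas phase. The shared-functional pair begins with a reaction energy of 33.9 kcal/mol in electronic energy between the separate, relaxed molecules of the two sides at PBE0-D3(BJ)/def2-SVP//B3LYP-D3(BJ)/def2-SVP in the gas phase. Its partner has a reaction energy of 36.6 kcal/mol in electronic energy between the separate, relaxed molecules of the two sides at PBE0-D3(BJ)/def2-TZVP//B3LYP-D3(BJ)/def2-SVP in the gas phase. In the family pair, one level has a reaction energy of 25.4 kcal/mol in electronic energy between the separate, relaxed molecules of the two sides at ωB97X-D/def2-SVP//B3LYP-D3(BJ)/def2-SVP in the gas phase. The other has a reaction energy of 28.3 kcal/mol in electronic energy between the separate, relaxed molecules of the two sides at ωB97M-V/def2-TZVP//B3LYP-D3(BJ)/def2-SVP in the gas phase. The remaining level has a reaction energy of 25.9 kcal/mol in electronic energy between the separate, relaxed molecules of the two sides at M06-2X/6-311+G(d,p)//B3LYP-D3(BJ)/def2-SVP in the gas phase.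

How far does each single point stand from the barrier at the level of the geometry? Take the levels in the same order again. In electronic energy in the gas phase, the change from B3LYP-D3(BJ)/def2-SVP to PBE0-D3(BJ)/def2-SVP//B3LYP-D3(BJ)/def2-SVP raises the barrier, counted from the reactant at its lowest located minimum, by 8.0 kcal/mol. For its partner, in electronic energy in the gas phase, the change from B3LYP-D3(BJ)/def2-SVP to PBE0-D3(BJ)/def2-TZVP//B3LYP-D3(BJ)/def2-SVP raises the barrier, counted from the reactant at its lowest located minimum, by 12.3 kcal/mol. In the family pair, in electronic energy in the gas phase, the change from B3LYP-D3(BJ)/def2-SVP to ωB97X-D/def2-SVP//B3LYP-D3(BJ)/def2-SVP raises the barrier, counted from the reactant at its lowest located minimum, by 10.0 kcal/mol. For its relative, in electronic energy in the gas phase, the change from B3LYP-D3(BJ)/def2-SVP to ωB97M-V/def2-TZVP//B3LYP-D3(BJ)/def2-SVP raises the barrier, counted from the reactant at its lowest located minimum, by 15.8 kcal/mol. For the remaining level, in electronic energy in the gas phase, the change from B3LYP-D3(BJ)/def2-SVP to M06-2X/6-311+G(d,p)//B3LYP-D3(BJ)/def2-SVP raises the barrier, counted from the reactant at its lowest located minimum, by 9.6 kcal/mol.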